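`O=[C:1]=[CH:8]F.C1C[CH:5]=[CH:9]1`

In the ketene, fluorine and one hydrogen sit on C8, and the neighbouring C1 carries the oxygen through a double bond; in the alkene, C5 and C9 each bear one hydrogen and one ring methylene group: `O=[C:1]=[CH:8]F.C1C[CH:5]=[CH:9]1>>O=[C:1]1[C@@H:8](F)[C@H:5]2CC[C@@H:9]12`.

As drawn, from left to right, this step is a [2+2] cycloaddition of a ketene with an alkene to a cyclobutanone.

What are the two molecules? The ketene is fluoroketene, `O=[C:1]=[CH:8]F`. Its C1 has two double bonds, one to oxygen and one to C8, and bears no hydrogen. The alkene is cyclobutene, `[CH:5]1=[CH:9]CC1`, a four-membered ring of C5, C9 and two methylene groups, with the double bond between C5 and C9.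

Which atoms of the two molecules become joined? C8 is joined to C5, and C1 is joined to C9. So two bonds form: C8-C5 and C1-C9.

What becomes of the two carbon-carbon double bonds? C8-C1 drops to a single bond. C9-C5 drops to a single bond. As drawn, no bond breaks. The carbon-oxygen double bond stands on both sides of the arrow, and so does the bond from C8 to fluorine. The two methylene groups and the bond between them are also drawn unchanged.

What is new in the product, `O=[C:1]1[C@@H:8](F)[C@H:5]2CC[C@@H:9]12`? A new four-membered ring of C1, C8, C5 and C9 shares the C5-C9 edge with the ring of the alkene. C1 is now a ketone carbon bonded to C8 and C9. C8 bears fluorine and hydrogen and is bonded to C1 and C5. C5 and C9 each bear their hydrogen and methylene group and are bonded to each other. The product is drawn with defined stereocentres at C8, C5 and C9.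

In this class two molecules meet at the saddle point; level, geometries and harmonic frequencies: B3LYP-D3(BJ)/def2-SVP; ideal gases, 298.15 K, 1 atm each; barriers count from the separated molecules.

From electronic to Gibbs free energy a barrier adds three changes: zero-point energy, thermal enthalpy, and entropy times minus the temperature.

2.4 kcal/mol in electronic energy, 16.6 kcal/mol in free energy: a correction of +14.2 kcal/mol.

Two molecules become one unit at the saddle point, so free motion turns into vibration: the entropy term alone comes to +13.3 kcal/mol.

Four in five of 86 counted reactions of the class show a correction from +12.9 kcal/mol to +14.9 kcal/mol, median +14.1 kcal/mol; here it lies inside that range.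

What to try on a further reaction of the class: add 14.1 kcal/mol, allow a margin of 1.2 kcal/mol; at least four cases in five stayed inside that.

For this reaction the sum is 16.5 kcal/mol, the computed barrier 16.6 kcal/mol: a gap of 0.1 kcal/mol, inside the margin.

How often such an estimate holds was counted on some computed cases of the class; for further cases it may hold less often.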